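The bonds to be made and broken carry the atom labels of the reaction `O=[C:8]=[CH:9]/[CH:2]=[CH:7]\[CH:6]=[CH:3]\C1CCCC1>>O=[C:8]1[CH:9]=[CH:2][CH:7]=[CH:6][C@H:3]1C1CCCC1`. As drawn, from left to right, this step is a six-electron ring closure of a dienylketene to a cyclohexa-2,4-dienone.

The reactant is an open chain of six carbon atoms, running C8, C9, C2, C7, C6, C3. C8 is the central carbon of the ketene unit: it holds a doubly bonded oxygen atom and a double bond to C9. C9, C2, C7 and C6 each bear one hydrogen atom. C2-C7 and C6-C3 are the two further double bonds of the chain, and C9-C2 and C7-C6 are the single bonds that link the three double bonds. As drawn, the C2-C7 double bond is cis, with C9 and C6 on the same side of it. The C6-C3 double bond is trans, with C7 and the cyclopentyl group on opposite sides. C3, the other end of the chain, bears one hydrogen atom and the cyclopentyl group, a saturated five-membered ring joined through one of its carbon atoms.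

One bond has to be made: C8-C3 forms, between the two ends of the chain. No bond is broken outright, and the other five changes are changes of order. C8-C9 drops to a single bond, C2-C7 drops to a single bond, and C6-C3 drops to a single bond. C9-C2 rises to a double bond, and C7-C6 rises to a double bond.

New in the product is a six-membered carbon ring, closed by C8-C3. In that ring C8 is a ketone carbon, and C3 is a saturated stereocentre that bears hydrogen, the cyclopentyl group, C6 and C8.

In this class one molecule passes through the saddle point; level, geometries and harmonic frequencies: B3LYP-D3(BJ)/def2-SVP; an ideal gas, 298.15 K, 1 atm; barriers count from the minimum at the reactant end of the path. From electronic to Gibbs free energy a barrier adds three changes: zero-point energy, thermal enthalpy, and entropy times minus the temperature. The barrier goes from 5.4 kcal/mol in electronic energy to 6.4 kcal/mol in free energy: by +1.0 kcal/mol. The entropy term alone comes to +1.8 kcal/mol: a single molecule keeps its translation and nearly all its rotation on the way to the saddle point. Over 53 counted reactions of the class: a median of +1.0 kcal/mol, +0.6 kcal/mol to +1.2 kcal/mol for four in five; here it lies inside that range. A margin of 0.4 kcal/mol around the electronic barrier plus 1.0 kcal/mol took in at least four in five of these reactions: keep it for a further reaction. 5.4 kcal/mol plus 1.0 kcal/mol makes 6.4 kcal/mol; computed: 6.4 kcal/mol; the gap, 0.0 kcal/mol, lies inside the margin.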